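`C[N+:1]([B-:9](F)(F)[CH2:8][C:4](C1CCC1)=[CH2:5])=[CH2:6]`

What does trading a 3-cyanophenyl group for a cyclobutyl group on C4 do to this step?

I start by drawing the cyclobutyl member: `C[N+:1]([B-:9](F)(F)[CH2:8][C:4](C1CCC1)=[CH2:5])=[CH2:6]>>C[N:1]([B:9](F)F)[CH2:6][CH2:5][C:4](C1CCC1)=[CH2:8]`. The 3-cyanophenyl member starts from `[CH2:5]=[C:4]([CH2:8][B-:9](F)(F)[N+:1](=[CH2:6])C)c1cccc(C#N)c1`. I read the left side atom by atom. N1 carries a methyl group and is double-bonded to C6. B9 is bonded to N1, carries two fluorines and holds C8. C8 is bonded to C4, and C4 is double-bonded to C5, a methylene end.

Now the right side. C5-C6 forms. C8-B9 breaks. C4-C8 rises to a double bond. C5-C4 drops to a single bond, and so does N1-C6. The reacting atoms form a ring of six atoms: N1, C6, C5, C4, C8 and B9.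

Where is the change? It is on C4, a ring atom. C4 is neither end of C5-C6 nor of C8-B9. It stands next to both, bonded to C5 and to C8.

That leaves me three questions. What happens to the barrier? Which of the two bonds has come further at the saddle point, in each member? Where does each member end up?

I take the barrier now. I fix the convention: here the level is ωB97M-V/def2-TZVP//B3LYP-D3(BJ)/def2-SVP in the gas phase, energies are told in electronic energy and a barrier is measured from the reactant at its lowest located minimum, save where something else is named. The calculation answers plainly: going from the 3-cyanophenyl member to the cyclobutyl member lowers the barrier in electronic energy above the reactant at its lowest located minimum at ωB97M-V/def2-TZVP//B3LYP-D3(BJ)/def2-SVP in the gas phase by 1.8 kcal/mol, from 8.9 kcal/mol to 7.1 kcal/mol.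

Next, the saddle points. I need a yardstick for bond change: by bond order is meant the Wiberg bond order in the IAO basis, by charge the IAO charge, at B3LYP-D3(BJ)/def2-SVP. I begin with the aryl case, where at the transition state of the 3-cyanophenyl member, C5-C6 is further along than C8-B9. I turn to the other member: C5-C6 is further along than C8-B9 at the transition state of the cyclobutyl member.

How far along the path do the saddle points lie? In the calculation, the transition state is early in both members.

I set the two saddle points side by side, bond shares and charges at once. Here the two members are about the same in the mean share of their change in bond order that the two forming and breaking bonds have made, the charge on C5, the charge on C8, the charge on B9, the charge on C6 and the synchronicity, all at the transition state.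

Now the end of the path. For the two products, the reaction energy in electronic energy between the reactant and the product, each at its lowest located minimum at ωB97M-V/def2-TZVP//B3LYP-D3(BJ)/def2-SVP in the gas phase for the 3-cyanophenyl member, -23.8 kcal/mol, and that for the cyclobutyl member, -24.7 kcal/mol, are about the same.

I go back to the barrier once more. The barrier in electronic energy above the reactant at its lowest located minimum at B3LYP-D3(BJ)/def2-SVP in the gas phase for the 3-cyanophenyl member, 4.7 kcal/mol, and that for the cyclobutyl member, 4.0 kcal/mol, are about the same.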